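Start with the groups around the reacting atoms in `C=[C:4](C)[C@:2](C)(O)[C:7](O)=[O:5]>>C=[C:4](C)[O:5]/[C:7](O)=[C:2](\C)O`. C2 is a quaternary stereocentre: it carries a methyl group, a hydroxyl group, the alkene carbon C4 and the carboxylic acid carbon C7. C4 bears a methyl group and a terminal methylene, and the carbon-carbon double bond runs from C4 to that methylene. C7 bears a hydroxyl group and the carbonyl oxygen O5, and O5 has no other substituent. The steps of its class are taken from two public data sets and computed anew: those in which the same pattern of bonds between the same elements forms, breaks and changes in order.

The reactant is an alpha-hydroxy carboxylic acid with an isopropenyl group on its alpha carbon. Both structures hold six carbons and three oxygens: one molecule rearranges, and nothing enters or leaves. No hydrogen changes place either, and both hydroxyl groups remain on their carbons. The isopropenyl group shifts from carbon to oxygen as one unit, with C4 as its point of attachment. C2-C4 breaks and C4-O5 forms. C7-O5 drops to a single bond, and C2-C7 rises to a double bond. The methyl group and the methylene on C4 take no part in these changes. At the saddle point, C2, C7, O5 and C4 form a four-membered ring.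

New in the product is the ether link through O5, which joins C7 to C4, and the double bond between C2 and C7. C2 now bears a methyl group and a hydroxyl group on that double bond, and its stereocentre is gone. C7 bears its hydroxyl group and the ether oxygen O5.

The geometries come from B3LYP-D3(BJ)/def2-SVP; the barriers, electronic energies in the gas phase, count from the minimum at the reactant end of the path. This step's barrier is 89.8 kcal/mol at B3LYP/def2-SVP and 89.9 kcal/mol at B3LYP-D3(BJ)/def2-SVP: it moves by +0.1 kcal/mol. For that change the class's median is +0.3 kcal/mol over 241 steps computed alike; eight of ten lie between -0.4 kcal/mol and +0.7 kcal/mol; this step lies inside that span. A small median move, +0.3 kcal/mol: what counts on a next step of this class computed alike is the allowance, 0.7 kcal/mol around the barrier at B3LYP/def2-SVP with the median added: it held in eight of ten or more of these steps. This step's own sum, 90.1 kcal/mol, misses its barrier at B3LYP-D3(BJ)/def2-SVP by 0.2 kcal/mol: within the allowance; taken as it is, the barrier at B3LYP/def2-SVP misses that at B3LYP-D3(BJ)/def2-SVP by 0.1 kcal/mol; this step is one of the 241 steps counted.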